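`C[C:1]1=[N:7][C:4]1(C)[C:6]1(C)[N:5]=[CH:8]1`

At the saddle point the reacting atoms form a ring of four: C1, N5, C6 and C4. The reactant `C[C:1]1=[N:7][C:4]1(C)[C:6]1(C)[N:5]=[CH:8]1` consists of two three-membered rings, each made of two carbon atoms and one nitrogen atom and each holding a carbon-nitrogen double bond. The two rings are joined through the bond between the methyl-bearing carbons C4 and C6. In the product `C[C:1]1([N:5]2[CH:8]=[C:6]2C)[N:7]=[C:4]1C` the rings are joined through nitrogen. C1-N5 forms and C4-C6 breaks, so one small ring has moved from C4 to the neighbouring C1 of the other ring and is now held by N5. The double bonds move along with this. C1-N7 drops to a single bond and C4-N7 rises to a double bond. In the migrating ring, N5-C8 drops to a single bond and C6-C8 rises to a double bond. The ring nitrogen N5 thus ends with three single bonds, next to a carbon-carbon double bond.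

The saddle point and the minima on both sides of it were optimised at B3LYP-D3(BJ)/def2-SVP, and every other level enters as a single point on those geometries. How high is the barrier of this shift? By how much does the number move when the level is changed? And what is the share of the dispersion term? A convention comes before any energy: unless something else is named, an energy here is an electronic energy at B3LYP-D3(BJ)/def2-SVP in the gas phase, and a barrier is counted from the minimum at the reactant end of the path.

The shifts are taken up ahead of the barriers themselves. For the dispersion correction, at B3LYP-D3(BJ)/def2-SVP, in electronic energy, the D3(BJ) dispersion term moves the barrier, counted from the minimum at the reactant end of the path, by 0.4 kcal/mol, which counts as about the same. For the next level, in electronic energy in the gas phase, the change from B3LYP-D3(BJ)/def2-SVP to M06-2X/def2-TZVP//B3LYP-D3(BJ)/def2-SVP raises the barrier, counted from the minimum at the reactant end of the path, by 3.8 kcal/mol. For the remaining level, in electronic energy in the gas phase, the change from B3LYP-D3(BJ)/def2-SVP to ωB97M-V/def2-TZVP//B3LYP-D3(BJ)/def2-SVP raises the barrier, counted from the minimum at the reactant end of the path, by 4.7 kcal/mol.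

The reaction energy is treated in the same order of levels. The optimisation level yields a 31.7 kcal/mol reaction energy in electronic energy between the minima at the two ends of the path at B3LYP-D3(BJ)/def2-SVP in the gas phase. With the dispersion term left out, the result is a 31.2 kcal/mol reaction energy in electronic energy between the minima at the two ends of the path at B3LYP/def2-SVP//B3LYP-D3(BJ)/def2-SVP in the gas phase. The two single-point levels follow with a 29.9 kcal/mol reaction energy in electronic energy between the minima at the two ends of the path at M06-2X/def2-TZVP//B3LYP-D3(BJ)/def2-SVP in the gas phase and a 31.4 kcal/mol reaction energy in electronic energy between the minima at the two ends of the path at ωB97M-V/def2-TZVP//B3LYP-D3(BJ)/def2-SVP in the gas phase.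

As for the barriers, on the geometries optimised at B3LYP-D3(BJ)/def2-SVP, the saddle point's and those of the minima on both sides, the barrier in electronic energy above the minimum at the reactant end of the path in the gas phase comes to 56.3 kcal/mol at B3LYP-D3(BJ)/def2-SVP, 55.9 kcal/mol at B3LYP/def2-SVP, 60.1 kcal/mol at M06-2X/def2-TZVP and 61.0 kcal/mol at ωB97M-V/def2-TZVP.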